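What do the two paths share? They start from one pair of molecules, `CC(=O)[N-:3]/[N+:1](C)=[N:6]/C` and `FC(F)[C:4]#[CH:8]`. The nitrogen partner is a chain of three atoms, N3, N1 and N6, with an acetyl group on N3 and a methyl group on each of N1 and N6. Its partner has a triple bond between C4, which carries the difluoromethyl group, and C8, which carries a hydrogen. On either path, each end of the nitrogen chain bonds to one carbon of that triple bond, and a five-membered ring closes. On either path N6-N1 drops to a single bond. The bond between C4 and C8 is triple in the alkyne and double in the ring.

Where, then, is the fork? It lies in which nitrogen meets which carbon. Path 2, `CC(=O)[N-:3]/[N+:1](C)=[N:6]/C.FC(F)[C:4]#[CH:8]>>CC(=O)[N:3]1[N:1](C)[N:6](C)[C:4](C(F)F)=[CH:8]1`, forms N6-C4 and N3-C8. Path 1, `CC(=O)[N-:3]/[N+:1](C)=[N:6]/C.FC(F)[C:4]#[CH:8]>>CC(=O)[N:3]1[N:1](C)[N:6](C)[CH:8]=[C:4]1C(F)F`, forms N6-C8 and N3-C4. The products are isomers: `CC(=O)[N:3]1[CH:8]=[C:4](C(F)F)[N:6](C)[N:1]1C` has C4 bonded to the methyl-bearing N6, and `CC(=O)[N:3]1[C:4](C(F)F)=[CH:8][N:6](C)[N:1]1C` has C4 bonded to the acetyl-bearing N3.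

That much the drawings settle. Three things remain open. How far has each new bond come at its transition state? How high is each barrier? And does anything in the transition states or the products set the paths apart?

Progress needs a scale, and here the bond orders are of Wiberg's kind, in the IAO basis, at B3LYP-D3(BJ)/def2-SVP. Take path 2 on its own. N6-C4 has covered 27% of the way to its product bond order at the transition state of path 2, and N3-C8 has covered 32% of the way to its product bond order. Now path 1, with its other pairing of atoms. N6-C8 has covered 36% of the way to its product bond order at the transition state of path 1, and N3-C4 has covered 25% of the way to its product bond order.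

Bond orders carry no energy, so the barriers have to be brought in separately. For the energies, unless something else is named, an energy here is an electronic energy at ωB97M-V/def2-TZVP on geometries from B3LYP-D3(BJ)/def2-SVP in the gas phase, and a barrier is counted from the separated molecules. How high are the two barriers, then? From path 2 to path 1 the barrier in electronic energy above the separated molecules at ωB97M-V/def2-TZVP//B3LYP-D3(BJ)/def2-SVP in the gas phase goes up by 3.9 kcal/mol, from 8.3 kcal/mol to 12.2 kcal/mol. Path 2 is favoured over path 1, of the paths computed.

A sceptic now asks what differs between the two saddle points, one question at a time. Where do they stand along their paths? The transition state is early in both paths. How far have the forming bonds come, path against path? The mean share of their change in bond order that the two forming bonds have made at the transition state of path 2, 29%, and that at the transition state of path 1, 31%, are about the same. How evenly do the two new bonds develop? The synchronicity at the transition state of path 2, 0.92, is larger than that at the transition state of path 1, 0.82.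

What about the two isomeric products? The reaction energy in electronic energy between the separate, relaxed molecules of the two sides at ωB97M-V/def2-TZVP//B3LYP-D3(BJ)/def2-SVP in the gas phase on path 2, -69.3 kcal/mol, and that on path 1, -69.7 kcal/mol, are about the same.

One check remains: what do the barriers look like with the method used for the geometries? The barrier in electronic energy above the separated molecules at B3LYP-D3(BJ)/def2-SVP in the gas phase on path 1, 4.6 kcal/mol, is higher than that on path 2, 2.3 kcal/mol.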